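Reaction as drawn: `CC(=O)[C:5]#[N+:2][S-:6].FC(F)(F)/[N:4]=[CH:7]/c1ccccc1>>CC(=O)[C:5]1=[N:2][S:6][N:4](C(F)(F)F)[C@@H:7]1c1ccccc1`. Reading the atoms off first. C5 carries an acetyl group and is triply bonded to N2, which has the formal positive charge. S6 sits on N2 at the end of that chain and has the formal negative charge. In the other partner, N4 bears a trifluoromethyl group, C7 bears a phenyl group and one hydrogen, and a double bond joins N4 and C7. The product is a five-membered ring of one sulfur, two nitrogens and two carbons. Two new bonds close it: C5-C7 forms and S6-N4 forms. C7-N4 drops to a single bond, and C5-N2 is drawn as a double bond in the product.

The step drawn here, read from left to right, is a 1,3-dipolar cycloaddition of a nitrile sulfide to an imine. This way round is one of two ways in which these two partners could add; calculation alone does not settle which way such partners take in an experiment.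

What is open: how high is the saddle point between these structures, and counted from where? How far does that number move with the method? And with the surrounding medium?

The setting, unless another is named: electronic energy, ωB97M-V/def2-TZVP//B3LYP-D3(BJ)/def2-SVP, the gas phase, with a barrier measured from the separated molecules. The calculation finds a 9.6 kcal/mol barrier above the separated molecules, in electronic energy at ωB97M-V/def2-TZVP//B3LYP-D3(BJ)/def2-SVP in the gas phase for closing the ring. That is one starting point. The two partners also meet in a complex, a second zero for the same saddle point, and from there the step shows a 16.5 kcal/mol barrier above the complex of the two partners, in electronic energy at ωB97M-V/def2-TZVP//B3LYP-D3(BJ)/def2-SVP in the gas phase.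

Now the gap between those two zeros, taken at the level the geometries come from. Counted from the complex of the two partners the barrier in electronic energy at B3LYP-D3(BJ)/def2-SVP in the gas phase is 10.6 kcal/mol higher than counted from the separated molecules. One caution: in a basis of this size each partner borrows the other's basis functions once the two are close, which lowers the complex and the transition state by a few kcal/mol against the separated molecules (basis-set superposition).

On to the level of theory. The structures stay as they are, and only the energy evaluated on them changes. On the geometries optimised at B3LYP-D3(BJ)/def2-SVP, the saddle point's and those of the minima on both sides, the barrier in electronic energy above the separated molecules in the gas phase comes to 4.9 kcal/mol at B3LYP-D3(BJ)/def2-SVP, 9.0 kcal/mol at B3LYP-D3(BJ)/def2-TZVP, 7.0 kcal/mol at PBE0-D3(BJ)/def2-TZVP, 11.2 kcal/mol at ωB97X-D/6-311+G(d,p) and 9.6 kcal/mol at ωB97M-V/def2-TZVP. Take the geometry's own level as the reference: going from B3LYP-D3(BJ)/def2-SVP to B3LYP-D3(BJ)/def2-TZVP//B3LYP-D3(BJ)/def2-SVP, in electronic energy in the gas phase, raises the barrier, counted from the separated molecules, by 4.1 kcal/mol. With the same reference, going from B3LYP-D3(BJ)/def2-SVP to PBE0-D3(BJ)/def2-TZVP//B3LYP-D3(BJ)/def2-SVP, in electronic energy in the gas phase, raises the barrier, counted from the separated molecules, by 2.1 kcal/mol. The third comparison is this one: going from B3LYP-D3(BJ)/def2-SVP to ωB97X-D/6-311+G(d,p)//B3LYP-D3(BJ)/def2-SVP, in electronic energy in the gas phase, raises the barrier, counted from the separated molecules, by 6.3 kcal/mol.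

Last comes the medium, and the first solvent has two continuum models: going from the gas phase to a conductor-like polarizable continuum model of acetonitrile at B3LYP-D3(BJ)/def2-SVP, in electronic energy, raises the barrier, counted from the separated molecules, by 3.0 kcal/mol; going from the gas phase to the SMD (solvation model based on density) continuum model of acetonitrile at B3LYP-D3(BJ)/def2-SVP, in electronic energy, raises the barrier, counted from the separated molecules, by 3.9 kcal/mol. The second solvent has two as well: going from the gas phase to a conductor-like polarizable continuum model of toluene at B3LYP-D3(BJ)/def2-SVP, in electronic energy, raises the barrier, counted from the separated molecules, by 1.6 kcal/mol; going from the gas phase to the SMD (solvation model based on density) continuum model of toluene at B3LYP-D3(BJ)/def2-SVP, in electronic energy, raises the barrier, counted from the separated molecules, by 3.1 kcal/mol.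

Where does the step lead? The ring closure has a reaction energy that comes to -32.4 kcal/mol between the minima at the two ends of the path, in electronic energy at ωB97M-V/def2-TZVP//B3LYP-D3(BJ)/def2-SVP in the gas phase. The same step shows a reaction energy that comes to -18.3 kcal/mol between the minima at the two ends of the path, in electronic energy at B3LYP-D3(BJ)/def2-SVP in the gas phase.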